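Which bonds change in the step `C[Se@@:2]([CH2:8][C:3](c1ccncc1)=[CH2:5])=[O:7]>>C[Se:2][O:7][CH2:5][C:3](c1ccncc1)=[CH2:8]`, and what is its barrier?

The bond to be made is C5-O7 and the bond to be broken is C8-Se2. The step drawn here, read from left to right, is a [2,3]-sigmatropic rearrangement of an allylic sulfoxide or selenoxide (the Mislow-Evans type).

The reactant is a neutral molecule in which Se2 carries a methyl group, the doubly bonded O7 and the methylene carbon C8, and the configuration at selenium is drawn as a defined stereocentre. C8 is joined to C3, and C3 carries two further groups: the terminal methylene carbon C5, held to it by a double bond, and a pyridine ring. That ring is six-membered, holds one nitrogen and is attached to C3 through the ring carbon para to that nitrogen. The ring and the methyl group on selenium lie outside the reacting atoms. One molecule goes in and one comes out, an isomer of it, and no atom is gained or lost.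

At the saddle point the reacting atoms form a ring of five atoms: Se2, O7, C5, C3 and C8. Beside the bond made and the bond broken, three drawn bonds change their order. C3-C8 rises to a double bond. C5-C3 drops to a single bond. Se2-O7 drops to a single bond.

In the product `[CH2:8]=[C:3]([CH2:5][O:7][Se:2]C)c1ccncc1`, the new C5-O7 bond makes O7 the bridge between Se2 and C5. Se2 now bears the methyl group and O7, and its stereocentre is lost. C5 is a methylene carbon bearing O7 and C3, and C8 is the terminal methylene carbon. C3 still bears the pyridine ring.

On geometries from B3LYP-D3(BJ)/def2-SVP throughout: electronic energies in the gas phase, with barriers from the reactant at its lowest located minimum. This step's barrier reads 16.5 kcal/mol at M06-2X/def2-TZVP and 16.7 kcal/mol at ωB97M-V/def2-TZVP, a move by +0.2 kcal/mol. Of its class 63 steps are computed alike: for them that move has a median of +0.4 kcal/mol, and eight of ten lie between -0.3 kcal/mol and +1.0 kcal/mol: this step lies inside that span. The class's median move, +0.4 kcal/mol, is small: what counts on a next step of this class computed alike is the allowance: the barrier at M06-2X/def2-TZVP with the median added came within 0.7 kcal/mol of the barrier at ωB97M-V/def2-TZVP in eight of ten or more of these steps. This step's own sum, 16.9 kcal/mol, misses its barrier at ωB97M-V/def2-TZVP by 0.2 kcal/mol: within the allowance; taken as it is, the barrier at M06-2X/def2-TZVP misses that at ωB97M-V/def2-TZVP by 0.2 kcal/mol; this step is one of the 63 steps counted.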